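The bonds to make and break stand in this drawing: `C/[CH:3]=[CH:13]/[CH2:7][O:8][c:12]1[cH:5][cH:9][c:10](-c2ncco2)[cH:2][cH:1]1>>C[C@H:3]([CH:13]=[CH2:7])[C@H:5]1[C:12](=[O:8])[CH:1]=[CH:2][C:10](c2ncco2)=[CH:9]1`. C5-C3 forms and O8-C7 breaks. The step drawn here, read from left to right, is a Claisen-type [3,3]-sigmatropic rearrangement of an allyl vinyl or allyl aryl ether, sulfide or amine.

Let us read the atoms off the board. C7 is the methylene carbon of the chain, joined to O8, and O8 is joined to the ring carbon C12. C3 is the alkene carbon that carries the methyl group, C13 is its partner, and C5 is a ring carbon next to C12. The string C3, C13, C7, O8, C12, C5 holds six atoms: O8-C7 lies in its middle, and C5-C3 joins its two ends. Around these two bonds the drawing changes further. C12-O8 rises to a double bond, C7-C13 rises to a double bond, and C13-C3 drops to a single bond. In the ring, C5-C12 drops to a single bond, C5-C9 drops to a single bond, C9-C10 rises to a double bond, and C2-C1 rises to a double bond. The oxazole ring on C10 is drawn alike on both sides.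

How high is the saddle point of this step above the reactant? And which number do we write on the board when somebody says "the barrier"? We need a convention to begin with. Unless something else is named, an energy here is an electronic energy at ωB97M-V/def2-TZVP on geometries from B3LYP-D3(BJ)/def2-SVP in the gas phase and a barrier is counted from the reactant at its lowest located minimum. For this step the calculation finds a barrier of 40.4 kcal/mol in electronic energy above the reactant at its lowest located minimum at ωB97M-V/def2-TZVP//B3LYP-D3(BJ)/def2-SVP in the gas phase.

Now we walk through the kinds of energy, one at a time, starting from that bare electronic energy. Zero-point energy is our opening move, and it brings us to a barrier of 38.6 kcal/mol in electronic energy with zero-point energy above the reactant at its lowest located minimum at ωB97M-V/def2-TZVP//B3LYP-D3(BJ)/def2-SVP in the gas phase. As a shift, going from electronic energy to electronic energy with zero-point energy at B3LYP-D3(BJ)/def2-SVP in the gas phase lowers the barrier, counted from the reactant at its lowest located minimum, by 1.8 kcal/mol. Enthalpy comes next, with a barrier of 38.4 kcal/mol in enthalpy above the reactant at its lowest located minimum at ωB97M-V/def2-TZVP//B3LYP-D3(BJ)/def2-SVP in the gas phase. Going from electronic energy to enthalpy at B3LYP-D3(BJ)/def2-SVP in the gas phase lowers the barrier, counted from the reactant at its lowest located minimum, by 2.0 kcal/mol.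

The free energy of activation is the Gibbs energy of the saddle point minus that of the reactant, each at a stated temperature and standard state. Here we have a barrier of 39.7 kcal/mol in free energy (harmonic, 1 atm) above the reactant at its lowest located minimum at ωB97M-V/def2-TZVP//B3LYP-D3(BJ)/def2-SVP in the gas phase. Going from electronic energy to free energy (harmonic, 1 atm) at B3LYP-D3(BJ)/def2-SVP in the gas phase moves the barrier, counted from the reactant at its lowest located minimum, by 0.7 kcal/mol: the two values count as about the same. The low modes are the next thing to vary, and their treatment gives a barrier of 39.3 kcal/mol in free energy (low modes after Grimme, 1 atm) above the reactant at its lowest located minimum at ωB97M-V/def2-TZVP//B3LYP-D3(BJ)/def2-SVP in the gas phase. Then comes the standard state, where the calculation has a barrier of 39.7 kcal/mol in free energy (harmonic, 1 M) above the reactant at its lowest located minimum at ωB97M-V/def2-TZVP//B3LYP-D3(BJ)/def2-SVP in the gas phase. Its counterpart is a barrier of 39.3 kcal/mol in free energy (low modes after Grimme, 1 M) above the reactant at its lowest located minimum at ωB97M-V/def2-TZVP//B3LYP-D3(BJ)/def2-SVP in the gas phase. The matching shift reads the same way: going from electronic energy to free energy (harmonic, 1 M) at B3LYP-D3(BJ)/def2-SVP in the gas phase moves the barrier, counted from the reactant at its lowest located minimum, by 0.7 kcal/mol: the two values count as about the same.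

Now we leave the structures alone and change the method that prices them. Level after level on the same structures (the saddle point and the minima on both sides, from B3LYP-D3(BJ)/def2-SVP), the barrier in electronic energy above the reactant at its lowest located minimum in the gas phase reads 34.3 kcal/mol at B3LYP-D3(BJ)/def2-SVP, 37.3 kcal/mol at B3LYP/6-31G(d), 42.0 kcal/mol at M06-2X/def2-TZVP and 40.4 kcal/mol at ωB97M-V/def2-TZVP. Counted against the method that made the geometries, going from B3LYP-D3(BJ)/def2-SVP to B3LYP/6-31G(d)//B3LYP-D3(BJ)/def2-SVP, in electronic energy in the gas phase, raises the barrier, counted from the reactant at its lowest located minimum, by 3.0 kcal/mol. Likewise, going from B3LYP-D3(BJ)/def2-SVP to M06-2X/def2-TZVP//B3LYP-D3(BJ)/def2-SVP, in electronic energy in the gas phase, raises the barrier, counted from the reactant at its lowest located minimum, by 7.7 kcal/mol.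

Where does the step lead? The path shows a 16.9 kcal/mol reaction energy in electronic energy between the minima at the two ends of the path at B3LYP-D3(BJ)/def2-SVP in the gas phase. The step has a 14.4 kcal/mol reaction energy in electronic energy between the minima at the two ends of the path at ωB97M-V/def2-TZVP//B3LYP-D3(BJ)/def2-SVP in the gas phase.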